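`C/[CH:3]=[CH:9]\[O:5][B:1](C)C.C[CH:4]=[O:8]`

Methyl groups sit on C3 and on C4, and a pair of them on B1, in the step as drawn: `C/[CH:3]=[CH:9]\[O:5][B:1](C)C.C[CH:4]=[O:8]>>C[C@H:3]([CH:9]=[O:5])[C@@H:4](C)[O:8][B:1](C)C`. As drawn, from left to right, this step is an aldol addition of a boron enolate to an aldehyde over a ring of six in which boron passes from the enolate's oxygen to the aldehyde's.

What are the two molecules on the left? The enolate `C/[CH:3]=[CH:9]\[O:5][B:1](C)C` has a double bond between C3 and C9. C9 carries one hydrogen and O5, and C3 carries one hydrogen and its methyl group. That methyl group and O5 are drawn on the same side of the double bond. B1 has O5 and its pair of methyl groups as neighbours. The aldehyde `C[CH:4]=[O:8]` has C4 doubly bonded to O8, and C4 also carries one hydrogen and its methyl group.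

What stands on the right? One molecule, `C[B:1](C)[O:8][C@H:4](C)[C@H:3](C)[CH:9]=[O:5]`. Its C3 carries one hydrogen, its methyl group, C4 and C9. C9 is now an aldehyde carbon, with one hydrogen and O5. C4 carries one hydrogen, its methyl group and O8, and B1 has O8 and its pair of methyl groups as neighbours. C3 and C4 are both drawn as stereocentres.

Which bonds differ between the two sides? C3-C4 and B1-O8 are new on the product side, and O5-B1 is gone. C9-O5 rises to a double bond. C3-C9 drops to a single bond, and O8-C4 drops to a single bond.

Electronic energies in the gas phase are used throughout; both levels are run on one set of geometries, from B3LYP-D3(BJ)/def2-SVP; each reaction energy is taken between the separate, relaxed molecules of the two sides. For this step the calculation gives a reaction energy of -23.9 kcal/mol at M06-2X/def2-TZVP and of -24.9 kcal/mol at ωB97M-V/def2-TZVP, a shift of -1.0 kcal/mol. In this class, with 54 steps counted, the median shift is -0.7 kcal/mol, with eight of ten between -1.0 kcal/mol and -0.2 kcal/mol; this step is among those counted and lies at the lower end of that span. As to a further step of the class, take 0.7 kcal/mol off its reaction energy at M06-2X/def2-TZVP to estimate the one at ωB97M-V/def2-TZVP, give or take 0.5 kcal/mol, that span's farthest reach from its median; the margin is on the shift between the two levels alone, not on how accurate either level is. Worked on this step, -23.9 kcal/mol less 0.7 kcal/mol makes -24.6 kcal/mol; the calculation at ωB97M-V/def2-TZVP has -24.9 kcal/mol, a gap of 0.3 kcal/mol, inside the margin.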